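`CO[C:4]1=[CH:11][C@@:3]2(C)[CH:10]=[CH:5][C@@H:1]1[C:6](=O)[O:2]2`

Two bridgehead carbons define the reactant. C3 carries a methyl group and the ring oxygen O2, while C1 carries a hydrogen and the carbonyl carbon C6 of the lactone bridge. Next to C1 stands C4, which bears the methoxy group and is joined by a double bond to C11. A second double bond joins C5 and C10. The carbocycle of the reactant has six members.

The step as drawn is `CO[C:4]1=[CH:11][C@@:3]2(C)[CH:10]=[CH:5][C@@H:1]1[C:6](=O)[O:2]2>>CO[c:4]1[cH:1][cH:5][cH:10][c:3](C)[cH:11]1.O=[C:6]=[O:2]`. The step drawn here, read from left to right, is a retro-Diels-Alder loss of carbon dioxide from the bicyclic adduct of a 2-pyrone and an alkyne. In the drawing, C1-C6 and C3-O2 break and O2-C6 rises to a double bond, so carbon dioxide leaves. The carbocycle remains as the aromatic ring of `CO[c:4]1[cH:1][cH:5][cH:10][c:3](C)[cH:11]1`, with the methoxy group on C4 and the methyl group on C3.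

What should such a step cost, and what should it release? The forecaster pictured the two bridge bonds breaking through one cyclic transition state. It reasoned that the forming aromatic ring would stabilise that transition state. The forecaster argued that the methoxy group on C4 should ease cleavage of C1-C6, which is probably mistaken, since that group donates through C11 towards C3 and should instead ease cleavage of C3-O2. The forecaster expected a strongly downhill reaction, since a bridged lactone would give an aromatic ring and a very stable small molecule.

For what follows, unless the sentence names something else, read every energy as electronic energy at ωB97M-V/def2-TZVP on geometries from B3LYP-D3(BJ)/def2-SVP in the gas phase and every barrier as measured from the reactant at its lowest located minimum. The saddle point stands at a barrier of 15.2 kcal/mol above the reactant at its lowest located minimum, in electronic energy at ωB97M-V/def2-TZVP//B3LYP-D3(BJ)/def2-SVP in the gas phase. The blind forecast of 27.0 kcal/mol for the barrier in electronic energy above the reactant at its lowest located minimum at ωB97M-V/def2-TZVP//B3LYP-D3(BJ)/def2-SVP in the gas phase came out 11.8 kcal/mol too high.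

The same saddle point can be quoted in several kinds of energy. The first correction brings a barrier of 13.7 kcal/mol above the reactant at its lowest located minimum, in electronic energy with zero-point energy at ωB97M-V/def2-TZVP//B3LYP-D3(BJ)/def2-SVP in the gas phase. The enthalpy of activation is the enthalpy difference between saddle point and reactant: the electronic energy plus the zero-point energy, the thermal energy of the molecule at a given temperature and the pressure-volume term. The calculation places it at a barrier of 13.9 kcal/mol above the reactant at its lowest located minimum, in enthalpy at ωB97M-V/def2-TZVP//B3LYP-D3(BJ)/def2-SVP in the gas phase. The next kind of energy brings a barrier of 13.3 kcal/mol above the reactant at its lowest located minimum, in free energy (harmonic, 1 atm) at ωB97M-V/def2-TZVP//B3LYP-D3(BJ)/def2-SVP in the gas phase. Attention to the low modes leads to a barrier of 13.3 kcal/mol above the reactant at its lowest located minimum, in free energy (low modes after Grimme, 1 atm) at ωB97M-V/def2-TZVP//B3LYP-D3(BJ)/def2-SVP in the gas phase. The choice of standard state leads to a barrier of 13.3 kcal/mol above the reactant at its lowest located minimum, in free energy (harmonic, 1 M) at ωB97M-V/def2-TZVP//B3LYP-D3(BJ)/def2-SVP in the gas phase. Both choices applied at once leave a barrier of 13.3 kcal/mol above the reactant at its lowest located minimum, in free energy (low modes after Grimme, 1 M) at ωB97M-V/def2-TZVP//B3LYP-D3(BJ)/def2-SVP in the gas phase.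

Where does the step lead? The path ends at a reaction energy that comes to -42.7 kcal/mol between the minima at the two ends of the path, in electronic energy at ωB97M-V/def2-TZVP//B3LYP-D3(BJ)/def2-SVP in the gas phase. The same two minima show a reaction energy that comes to -48.9 kcal/mol between the minima at the two ends of the path, in electronic energy at B3LYP-D3(BJ)/def2-SVP in the gas phase. The separated products yield a reaction energy that comes to -39.2 kcal/mol between the separate, relaxed molecules of the two sides, in electronic energy at ωB97M-V/def2-TZVP//B3LYP-D3(BJ)/def2-SVP in the gas phase. The blind forecast of -52.0 kcal/mol for the reaction energy in electronic energy between the separate, relaxed molecules of the two sides at ωB97M-V/def2-TZVP//B3LYP-D3(BJ)/def2-SVP in the gas phase came out 12.8 kcal/mol too low.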